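`C[Si](C)(C)O[C:1]1=[C:11](C)[CH2:5][CH:6]=[CH:7][CH2:9]1`

Three bonds have to be made or broken, H9-H5 forms while H9-C9 and C5-H5 break, and all three can be read from the drawing `C[Si](C)(C)O[C:1]1=[C:11](C)[CH2:5][CH:6]=[CH:7][CH2:9]1>>C[Si](C)(C)O[c:1]1[c:11](C)[cH:5][cH:6][cH:7][cH:9]1.[H][H]`.

The step drawn here, read from left to right, is a loss of dihydrogen from a cyclohexa-1,4-diene to an arene.

The reactant `C[C:11]1=[C:1](O[Si](C)(C)C)[CH2:9][CH:7]=[CH:6][CH2:5]1` is a six-membered carbon ring, and going round it the atoms run C1, C11, C5, C6, C7, C9 and back to C1. The ring holds two double bonds, C1-C11 and C6-C7. The other two ring atoms, C5 and C9, are methylene carbons, and they stand across the ring from each other, with two ring atoms between them on each path. Each of them carries two hydrogens. H5 on C5 and H9 on C9 are the ones that go, and the other hydrogen stays on each carbon.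

The substituents both sit on the C1-C11 double bond. C1 carries an oxygen, and that oxygen carries a trimethylsilyl group, which makes the reactant a silyl enol ether. C11 carries a methyl group. C9 is the ring neighbour of C1, and C5 is the ring neighbour of C11. C6 and C7 carry one hydrogen each.

The single bonds C9-C1, C9-C7, C11-C5 and C5-C6 gain double-bond character. The products are dihydrogen, `[H][H]`, and `C[c:11]1[cH:5][cH:6][cH:7][cH:9][c:1]1O[Si](C)(C)C`, which has a new benzene ring with the silyl ether oxygen and the methyl group on neighbouring carbons, and one hydrogen left on each of C5 and C9.

Electronic energies in the gas phase, barriers from the reactant at its lowest located minimum; both levels on geometries from B3LYP-D3(BJ)/def2-SVP.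

From B3LYP-D3(BJ)/def2-SVP to ωB97M-V/def2-TZVP this step's barrier goes from 47.5 kcal/mol to 51.1 kcal/mol: by +3.6 kcal/mol.

Over 73 steps of the class, computed alike, that change has a median of +3.6 kcal/mol; its middle eight tenths run from +3.2 kcal/mol to +4.0 kcal/mol: this step lies inside that span.

For a next step of this class computed alike: add the class's median to the barrier at B3LYP-D3(BJ)/def2-SVP and allow for 0.4 kcal/mol: in eight of ten or more of these steps the sum lay that near the barrier at ωB97M-V/def2-TZVP.

For this step too the sum came within the allowance: 51.1 kcal/mol, 0.0 kcal/mol from its barrier at ωB97M-V/def2-TZVP; without the median added the miss is 3.6 kcal/mol; this step is itself among the 73 steps counted.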